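`C=[C:3](C)[O:4]/[C:7](C)=[N:9]/O`

Four atoms make up the ring of the saddle point in which the bonds change, C3, O4, C7 and N9, and the step as drawn is `C=[C:3](C)[O:4]/[C:7](C)=[N:9]/O>>C=[C:3](C)[N:9](O)[C:7](C)=[O:4]`. The class of this step gathers steps that start from one molecule, drawn from two public data sets and recomputed at one level, in each of which, as here, a carbon-nitrogen bond forms, a carbon-oxygen bond breaks, a carbon-oxygen single bond becomes a double bond and a carbon-nitrogen double bond becomes a single bond. Of a structure only the changing bonds, and which of them have an atom in common, decide on membership; 9 non-hydrogen atoms is the largest member's size.

The reactant is a single open-chain molecule. At one end stands a methylene group, double-bonded to C3, and C3 also carries a methyl group and O4. O4 has two partners, C3 and C7. C7 carries a second methyl group and is double-bonded to N9, and N9 bears a hydroxyl group. C3 and N9 have no bond between them in the reactant; the path from one to the other runs through O4 and C7.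

In the step, C3-N9 forms and C3-O4 breaks, C7-O4 rises to a double bond, and C7-N9 drops to a single bond. The alkenyl group on O4 ends up on N9, across C7. The product is an amide whose nitrogen carries a hydroxyl group. N9 now bears C3, C7 and that hydroxyl group, and O4, bonded to C7 alone, is the carbonyl oxygen.

The two barriers are taken from the minimum at the reactant end of the path; one level serves throughout, B3LYP-D3(BJ)/def2-SVP in the gas phase, for geometries and harmonic frequencies too; in this class one molecule passes through the saddle point. A barrier with zero-point energy is the electronic barrier plus the change in the energy that vibrations retain at absolute zero. The electronic barrier of this step, 46.9 kcal/mol, becomes 45.1 kcal/mol with zero-point energy: the correction amounts to -1.8 kcal/mol. Over 46 counted steps of the class: a median correction of -2.1 kcal/mol, -3.1 kcal/mol to -1.1 kcal/mol for four in five; this step's correction lies inside that range. An estimate for a further step of the class: its electronic barrier with 2.1 kcal/mol taken off, give or take 1.0 kcal/mol; at least four counted steps in five bear that out. Tried on this step: 46.9 kcal/mol with 2.1 kcal/mol taken off comes to 44.8 kcal/mol; the calculation gives 45.1 kcal/mol: 0.3 kcal/mol off, inside the margin.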